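`[CH2:9]=[N+:3]=[N-:4].Fc1cc(F)cc(C[C:2]#[CH:6])c1>>Fc1cc(F)cc(C[C:2]2=[CH:6][N:4]=[N:3][CH2:9]2)c1`

`C[CH:9]=[N+:3]=[N-:4].Fc1cc(F)cc(C[C:2]#[CH:6])c1>>C[C@@H:9]1[N:3]=[N:4][CH:6]=[C:2]1Cc1cc(F)cc(F)c1`

As drawn, from left to right, either reaction is a 1,3-dipolar cycloaddition of a diazo compound to an alkyne.

Both reactions use the same alkyne, `[CH:6]#[C:2]Cc1cc(F)cc(F)c1`: a terminal alkyne joined through a methylene link to a phenyl ring that carries two fluorines, each meta to that link. C2 is the inner alkyne carbon, bonded to the methylene, and C6 is the end carbon with its one hydrogen. The reacting chain of the diazo compound is also the same in both: C9, N3 and N4, with a formal plus charge on N3 and a formal minus charge on N4. In the hydrogen member the diazo compound is diazomethane, `[CH2:9]=[N+:3]=[N-:4]`, with two hydrogens on C9. In the methyl member it is diazoethane, `C[CH:9]=[N+:3]=[N-:4]`, with one hydrogen and one methyl group on C9.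

Two new bonds form in both members: C9-C2 and N4-C6. No atom leaves. C9-N3 drops to a single bond, and C2-C6 drops to a double bond.

That methyl group is the one change from member to member. It sits directly on C9, an atom of the new bond C9-C2.

Each product is a neutral five-membered ring of C9, N3, N4, C6 and C2, with a double bond between N3 and N4 and the fluorinated benzyl arm on C2. The hydrogen member gives `Fc1cc(F)cc(C[C:2]2=[CH:6][N:4]=[N:3][CH2:9]2)c1`, with a ring methylene at C9. The methyl member gives `C[C@@H:9]1[N:3]=[N:4][CH:6]=[C:2]1Cc1cc(F)cc(F)c1`, where C9 bears a hydrogen and the methyl group and is drawn as a single stereocentre.

A barrier means, for both members, the height above the separated molecules; every barrier below is an electronic energy at B3LYP-D3(BJ)/def2-SVP; gaps of 1.0 kcal/mol or less are left uncalled; the energies in both media rest on the geometries optimised in the gas phase.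

For the hydrogen member the barrier in the gas phase is 13.3 kcal/mol, for the methyl member it is 10.6 kcal/mol, a gap of 2.7 kcal/mol with the methyl member as the lower.

In a conductor-like polarizable continuum model of toluene the barrier is 14.2 kcal/mol for the hydrogen member and 11.4 kcal/mol for the methyl member: the two lie 2.8 kcal/mol apart, and the methyl member has the lower barrier.

With the change of medium the hydrogen member's barrier moves by +0.9 kcal/mol and the methyl member's by +0.8 kcal/mol; the gap between the two, counted as the methyl member's barrier less the hydrogen member's, changes from -2.7 kcal/mol to -2.8 kcal/mol, by 0.1 kcal/mol.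

Among 406 counted pairs that 379 reactions of the class form, 0.9 kcal/mol is the median size of a barrier's move and 0.3 kcal/mol that of a gap's; eight of ten gaps move by 0.7 kcal/mol or less; 281 of the pairs have a gap that is called in the gas phase: in the conductor-like model of toluene the order is kept in 261 of these, turned round in none and too close to call in 20; the count takes in this pair too.

Turning to a further pair of the class, carry the gap over from the gas phase to the conductor-like model of toluene unchanged and allow 0.7 kcal/mol, which covers eight cases of ten; against a gap's 0.3 kcal/mol, a barrier's own median move is 0.9 kcal/mol: twice as much or more; how true the continuum model is lies outside these numbers.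

For this pair the gap's move is 0.1 kcal/mol: within the 0.7 kcal/mol that covers eight cases of ten; and the order stands: the lower barrier is the methyl member's in the gas phase and in the conductor-like model of toluene.

How often such an estimate holds was counted on some computed cases of the class; for further cases it may hold less often.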